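What does the step `C[C:7](/[CH:2]=[C:4](/C(F)(F)F)[CH:5]=[CH2:1])=[C:6]=O>>C[C:7]1=[CH:2][C:4](C(F)(F)F)=[CH:5][CH2:1][C:6]1=O` do to its bonds, and what does its reaction energy come to? The reactant is an open chain of six carbons, and its two reacting atoms are the chain ends: C6 is the ketene carbon that carries the oxygen, with a methyl group on its neighbour C7, and C1 is a methylene end with two hydrogens. The trifluoromethyl group stands on C4, inside the chain that links them, while C2 and C5 each bear one hydrogen. As drawn, from left to right, this step is a six-electron ring closure of a dienylketene to a cyclohexa-2,4-dienone. The drawing places C7 and C5 cis across the double bond between C2 and C4. The one new connection is C6-C1, and it closes the chain into a ring. No connection between two atoms is lost. The other changes lie in the double bonds: C6-C7, C2-C4 and C5-C1 each drops to a single bond, and C7-C2 and C4-C5 each rises to a double bond. The product is a six-membered carbon ring. In it, C6 is a ketone carbon and C1 is a ring methylene bonded to C6.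

Throughout this class one molecule becomes another; both reaction energies are differences between the reactant and the product, each at its lowest located minimum, product side less reactant side; energies, geometries and harmonic frequencies alike come from B3LYP-D3(BJ)/def2-SVP, gas phase. This step's reaction energy: -31.1 kcal/mol in electronic energy, -29.6 kcal/mol with zero-point energy; the correction is +1.5 kcal/mol. With the count of molecules unchanged no vibration is won from free motion or lost to it; each vibration holds zero-point energy even at absolute zero, and the correction comes from how stiff the vibrations are on either side. Whatever the class, over 14,077 computed steps in which one molecule becomes another, the largest with 26 non-hydrogen atoms, the corrections centre on a median of 0.0 kcal/mol, with four in five between -0.9 kcal/mol and +1.8 kcal/mol; without a class to go by, the estimate is the electronic reaction energy itself, give or take 1.8 kcal/mol. Counting this class alone, 127 steps give a median correction of +1.8 kcal/mol, four in five between +1.6 kcal/mol and +2.3 kcal/mol; this step's own correction lies under that range. To estimate the reaction energy with zero-point energy of a further step of this class, add 1.8 kcal/mol to its electronic reaction energy and allow 0.5 kcal/mol, as far as that range reaches from the median; what the margin covers is the correction's spread, not the error of a reaction energy. Worked on this step, the rule by the count of molecules keeps -31.1 kcal/mol; computed: -29.6 kcal/mol; 1.5 kcal/mol apart, inside the count's margin of 1.8 kcal/mol. The class's rule yields -31.1 kcal/mol plus 1.8 kcal/mol, that is -29.3 kcal/mol, and leaves 0.3 kcal/mol to the computed -29.6 kcal/mol: inside the class's margin of 0.5 kcal/mol; on this step the class's rule is the closer of the two; a step beyond the end of the class's range that lies nearer the median can still lie inside the class's margin, which is that range's longer side.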